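`O=C(C(F)(F)F)[C@:4]1(C(F)(F)F)[CH2:1][C:2](=O)[O:8]1`

The two reactants differ at one position, the group on C4. The trifluoroacetyl member `O=[C:2]1[CH2:1][C@:4](C(=O)C(F)(F)F)(C(F)(F)F)[O:8]1` carries a trifluoroacetyl group there, joined to C4 through a carbonyl carbon that bears a trifluoromethyl group. The isobutyl member `CC(C)C[C@:4]1(C(F)(F)F)[CH2:1][C:2](=O)[O:8]1` carries an isobutyl group, joined to C4 through a methylene carbon. A trifluoromethyl group stands on C4 in both.

Where does this group sit relative to the reacting atoms? Each reactant holds a four-membered ring. Its members are C4, the methylene carbon C1, the carbonyl carbon C2 and the ring oxygen O8. In the step C1-C4 breaks and O8-C2 breaks, while C1-C2 rises to a double bond and C4-O8 rises to a double bond. The products are `C=C=O` and a ketone: `O=C(C(=O)C(F)(F)F)C(F)(F)F` from the trifluoroacetyl member, `CC(C)CC(=O)C(F)(F)F` from the isobutyl member. The varied group thus stands directly on a reacting atom, at one end of a bond that breaks.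

How high is the barrier for each member? Unless something else is named, an energy here is an electronic energy at ωB97M-V/def2-TZVP on geometries from B3LYP-D3(BJ)/def2-SVP in the gas phase, and a barrier is counted from the reactant at its lowest located minimum. In the calculation, from the trifluoroacetyl member to the isobutyl member the barrier in electronic energy above the reactant at its lowest located minimum at ωB97M-V/def2-TZVP//B3LYP-D3(BJ)/def2-SVP in the gas phase goes up by 4.3 kcal/mol, from 53.2 kcal/mol to 57.5 kcal/mol. The level of the geometries has its own pair of values: the barrier in electronic energy above the reactant at its lowest located minimum at B3LYP-D3(BJ)/def2-SVP in the gas phase for the isobutyl member, 54.0 kcal/mol, is higher than that for the trifluoroacetyl member, 52.6 kcal/mol.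

What do the two transition states look like, then? By bond order is meant the Wiberg bond order in the IAO basis, by charge the IAO charge, at B3LYP-D3(BJ)/def2-SVP. For their place on the path, the calculation finds that the transition state is late in both members. How far have the breaking bonds come in each? The mean share of their change in bond order that the two breaking bonds have made at the transition state of the trifluoroacetyl member, 64%, and that at the transition state of the isobutyl member, 65%, are about the same.

What charge do the ends of C1-C4 carry? This bond comes up for inspection at once, as C4 bears the varied group. The charge on C4 at the transition state of the trifluoroacetyl member, 0.23 e, is more negative than that at the transition state of the isobutyl member, 0.32 e. At the methylene end of the bond, the charge on C1 at the transition state of the isobutyl member, -0.47 e, is more negative than that at the transition state of the trifluoroacetyl member, -0.42 e.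

Then comes O8-C2, the ring bond between the oxygen and the carbonyl carbon. What does its carbon carry? The charge on C2 at the transition state of the trifluoroacetyl member, 0.58 e, is more positive than that at the transition state of the isobutyl member, 0.51 e.

How evenly do C1-C4 and O8-C2 change? The synchronicity at the transition state of the isobutyl member, 0.92, is larger than that at the transition state of the trifluoroacetyl member, 0.67. Within the first of the pair, at the transition state of the trifluoroacetyl member, O8-C2 is further along than C1-C4.

Where does the step end? Each member ends as two separate molecules, and the reaction energy in electronic energy between the separate, relaxed molecules of the two sides at ωB97M-V/def2-TZVP//B3LYP-D3(BJ)/def2-SVP in the gas phase for the trifluoroacetyl member, 37.3 kcal/mol, is higher than that for the isobutyl member, 32.0 kcal/mol.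

One reacting atom remains: O8, joined in the reactant to C4 and to C2. The charge on O8 at the transition state of the isobutyl member, -0.48 e, is more positive than that at the transition state of the trifluoroacetyl member, -0.59 e.

Does the charge on O8 go along with the barrier here?

In this pair the lower barrier in electronic energy above the reactant at its lowest located minimum at ωB97M-V/def2-TZVP//B3LYP-D3(BJ)/def2-SVP in the gas phase goes with the more negative charge on O8 at the transition state.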